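The five-membered ring of `CC(C)(C)[C:9]1=[C:6](C(F)F)[C:7](=[O:10])[C:2](=[O:4])[O:3]1` holds O3 between the carbonyl carbon C2 and C9, which bears a tert-butyl group. C9 is double-bonded to C6, which bears a difluoromethyl group, and C6 is joined to the second carbonyl carbon, C7. The carbonyl oxygens are O4 on C2 and O10 on C7. The reaction as drawn is `CC(C)(C)[C:9]1=[C:6](C(F)F)[C:7](=[O:10])[C:2](=[O:4])[O:3]1>>CC(C)(C)[C:9]([C:6](C(F)F)=[C:7]=[O:10])=[O:3].[C-:2]#[O+:4]`. As drawn, from left to right, this step is a loss of carbon monoxide from a furan-2,3-dione to an alpha-oxoketene. O3-C2 and C2-C7 break, and C2 departs with O4 as carbon monoxide. O3-C9 rises to a double bond, C7-C6 rises to a double bond, C2-O4 rises to a triple bond and C6-C9 drops to a single bond.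

The forecaster reasoned that the electrons could reorganise in a single cyclic shift. From the closed-shell products the forecaster inferred an ordinary barrier and not a radical one. The tert-butyl group should lower the barrier a little by electron donation to the new carbonyl. The difluoromethyl group on C6 should weaken C2-C7 slightly through its inductive pull. The forecaster argued that the new carbonyl at O3 would pay back much of the cost of the two broken sigma bonds. The forecaster reasoned that those bonds would be traded for the triple bond of carbon monoxide, a new carbonyl and a cumulated double bond. On electronic energy it expected the step to be mildly uphill.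

What follows is electronic energy at ωB97M-V/def2-TZVP on geometries from B3LYP-D3(BJ)/def2-SVP in the gas phase wherever nothing else is named, with each barrier counted from the reactant at its lowest located minimum. The calculation gives a 33.1 kcal/mol barrier in electronic energy above the reactant at its lowest located minimum at ωB97M-V/def2-TZVP//B3LYP-D3(BJ)/def2-SVP in the gas phase. The blind forecast of 32.0 kcal/mol for the barrier in electronic energy above the reactant at its lowest located minimum at ωB97M-V/def2-TZVP//B3LYP-D3(BJ)/def2-SVP in the gas phase came out 1.1 kcal/mol too low, which counts as a hit.

Adding zero-point energy leaves a 30.2 kcal/mol barrier in electronic energy with zero-point energy above the reactant at its lowest located minimum at ωB97M-V/def2-TZVP//B3LYP-D3(BJ)/def2-SVP in the gas phase. Enthalpy comes next, with a 30.9 kcal/mol barrier in enthalpy above the reactant at its lowest located minimum at ωB97M-V/def2-TZVP//B3LYP-D3(BJ)/def2-SVP in the gas phase. The free energy of activation is the difference in Gibbs free energy between the saddle point and the reactant, the quantity that enters the rate of the step. The calculation arrives at a 29.4 kcal/mol barrier in free energy (harmonic, 1 atm) above the reactant at its lowest located minimum at ωB97M-V/def2-TZVP//B3LYP-D3(BJ)/def2-SVP in the gas phase. Going from electronic energy to free energy (harmonic, 1 atm) at B3LYP-D3(BJ)/def2-SVP in the gas phase lowers the barrier, counted from the reactant at its lowest located minimum, by 3.7 kcal/mol. A change of standard state brings a 29.4 kcal/mol barrier in free energy (harmonic, 1 M) above the reactant at its lowest located minimum at ωB97M-V/def2-TZVP//B3LYP-D3(BJ)/def2-SVP in the gas phase. A separate treatment of the low modes leads to a 29.5 kcal/mol barrier in free energy (low modes after Grimme, 1 atm) above the reactant at its lowest located minimum at ωB97M-V/def2-TZVP//B3LYP-D3(BJ)/def2-SVP in the gas phase. With the other standard state, the figure is a 29.5 kcal/mol barrier in free energy (low modes after Grimme, 1 M) above the reactant at its lowest located minimum at ωB97M-V/def2-TZVP//B3LYP-D3(BJ)/def2-SVP in the gas phase.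

All of these barriers start from the reactant at its lowest located minimum. The minimum at the reactant end of the path is a starting point of its own, and from there the calculation has a 33.1 kcal/mol barrier in electronic energy above the minimum at the reactant end of the path at ωB97M-V/def2-TZVP//B3LYP-D3(BJ)/def2-SVP in the gas phase.

The path ends with a reaction energy of 15.8 kcal/mol in electronic energy between the minima at the two ends of the path at ωB97M-V/def2-TZVP//B3LYP-D3(BJ)/def2-SVP in the gas phase. The geometry method has a reaction energy of 22.9 kcal/mol in electronic energy between the minima at the two ends of the path at B3LYP-D3(BJ)/def2-SVP in the gas phase. The separate molecules show a reaction energy of 14.1 kcal/mol in electronic energy between the separate, relaxed molecules of the two sides at ωB97M-V/def2-TZVP//B3LYP-D3(BJ)/def2-SVP in the gas phase. The blind forecast of 6.0 kcal/mol for the reaction energy in electronic energy between the separate, relaxed molecules of the two sides at ωB97M-V/def2-TZVP//B3LYP-D3(BJ)/def2-SVP in the gas phase came out 8.1 kcal/mol too low.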